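`CN(C)C(=O)c1ccc(-[c:5]2[n:6][s:7][c:8](=O)[o:1]2)cc1`

Two bonds have to break here, C5-O1 and S7-C8, and none has to form between atoms that stand apart in the reactant: `CN(C)C(=O)c1ccc(-[c:5]2[n:6][s:7][c:8](=O)[o:1]2)cc1>>CN(C)C(=O)c1ccc([C:5]#[N+:6][S-:7])cc1.O=[C:8]=[O:1]`. The step drawn here, read from left to right, is a loss of carbon dioxide from a 1,3,4-oxathiazol-2-one to a nitrile sulfide. The reactant `CN(C)C(=O)c1ccc(-[c:5]2[n:6][s:7][c:8](=O)[o:1]2)cc1` holds two rings and an amide. Its five-membered ring runs from C5 to N6, on to S7, on to C8, on to O1 and back to C5, so it contains two carbons, one nitrogen, one sulfur and one oxygen. No hydrogen stands on any of these five atoms. C5 lies between N6 and O1 and bears the benzene ring as its one substituent. C8 lies between S7 and O1 and bears an exocyclic carbonyl oxygen, an atom without a label, since none of its bonds is on the list of changes. The benzene ring is para-disubstituted, with C5 at one position and a dimethylamide group at the opposite one. That group and the benzene ring are drawn alike on both sides of the arrow. The two breaking bonds divide the five-membered ring into two fragments: C5, N6 and S7 stay on the benzene ring, while C8 and O1 depart with the carbonyl oxygen. In the nitrile sulfide `CN(C)C(=O)c1ccc([C:5]#[N+:6][S-:7])cc1`, C5-N6 is drawn as a triple bond, N6 bears a formal positive charge, and S7, now terminal, bears a formal negative charge. In `O=[C:8]=[O:1]`, C8-O1 is drawn as a double bond, and C8 bears two doubly bonded oxygens. Geometries from B3LYP-D3(BJ)/def2-SVP; on them electronic energies in the gas phase, barriers from the reactant at its lowest located minimum. From B3LYP/def2-SVP to B3LYP-D3(BJ)/def2-SVP this step's barrier goes from 34.2 kcal/mol to 34.1 kcal/mol: by -0.1 kcal/mol. Among the 97 steps of its class computed alike the median move is -0.2 kcal/mol; between -0.4 kcal/mol and -0.1 kcal/mol lie eight of ten: this step lies at the upper edge of that span. Between B3LYP/def2-SVP and B3LYP-D3(BJ)/def2-SVP the class's median move is small, -0.2 kcal/mol: on a next step of this class computed alike it is the allowance that counts: 0.2 kcal/mol around the barrier at B3LYP/def2-SVP with the median added, as in eight of ten or more of these steps. Held against this step: the sum, 34.0 kcal/mol, lies 0.1 kcal/mol from the barrier at B3LYP-D3(BJ)/def2-SVP, 34.1 kcal/mol: inside the allowance. B3LYP-D3(BJ)/def2-SVP puts this step's barrier too low: on the same geometries ωB97M-V/def2-TZVP gives 42.0 kcal/mol.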